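`FC(F)(F)[C:4]#[N+:3][S-:8].CN(C)C(=O)[C:9]#[N:7]`

A trifluoromethyl group sits on C4 and the carbonyl carbon of a dimethylamide group sits on C9 in `FC(F)(F)[C:4]#[N+:3][S-:8].CN(C)C(=O)[C:9]#[N:7]>>CN(C)C(=O)[c:9]1[s:8][n:3][c:4](C(F)(F)F)[n:7]1`. As drawn, from left to right, this step is a 1,3-dipolar cycloaddition of a nitrile sulfide to a nitrile. The nitrile sulfide is a chain of three atoms: C4 is triply bonded to N3, N3 bears a formal positive charge, and the terminal S8 bears a formal negative charge. The nitrile has C9 triply bonded to N7, with the amide carbonyl carbon joined directly to C9. Two bonds form: C4-N7 joins the carbon of the nitrile sulfide to the nitrile nitrogen, and S8-C9 joins the terminal sulfur to the nitrile carbon. C4-N3 and N7-C9, each triple as drawn in the reactants, become bonds of the new ring. The product is a neutral five-membered ring of one sulfur, two nitrogen and two carbon atoms, in which C4 bears the trifluoromethyl group and C9 the dimethylamide group. In this class two molecules meet at the saddle point; level, geometries and harmonic frequencies: B3LYP-D3(BJ)/def2-SVP, gas phase; both barriers count from the separated molecules. At absolute zero the vibrations still hold energy, the zero-point energy; its change up to the saddle point corrects the electronic barrier. This step's barrier goes from 2.5 kcal/mol in electronic energy to 3.2 kcal/mol with zero-point energy: by +0.7 kcal/mol. +0.9 kcal/mol is the median correction over 35 of the class's steps, and +0.6 kcal/mol to +1.3 kcal/mol holds four in five of them; the step told here lies inside that range. Adding 0.9 kcal/mol to the electronic barrier of each of these steps gave the one with zero-point energy to within 0.4 kcal/mol in at least four cases in five: the margin to keep. Here: 3.4 kcal/mol by the sum, 3.2 kcal/mol by the calculation: 0.2 kcal/mol apart, inside the margin.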